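The reaction as drawn, `C/[N:7]=[C:8](\c1ccoc1)[N-:4][N+:9]#[C:3]c1ccccc1>>C[n:7]1[c:8](-c2ccoc2)[n:4][n:9][c:3]1-c1ccccc1`, has one bond to make, C3-N7, and none to break. As drawn, from left to right, this step is a ring closure of an N-imidoyl nitrile imine to a 4H-1,2,4-triazole.

Read the reactant along its chain. C3 carries the phenyl group and is drawn with a triple bond to N9, which bears the formal positive charge. N9 is joined to N4, which bears the formal negative charge. N4 is joined to C8, which carries the furan ring, and C8 is drawn with a double bond to N7, which carries the methyl group. The two ends of this chain are C3 and N7, so joining them closes a five-membered ring of C3, N9, N4, C8 and N7. In the drawn product the formal charges are gone, N4 and N9 stand side by side in the ring, and N7 is bonded to both C3 and C8. The phenyl group and the furan ring stay on their carbons, and the methyl group stays on N7. Along the computed path the order of N4-C8 goes up, and the orders of C3-N9 and C8-N7 go down.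

The saddle point and the minima on both sides were optimised at B3LYP-D3(BJ)/def2-SVP in the gas phase, and every other level here is a single point on those geometries. Two questions are open for this one saddle point. How high does it stand above the reactant, and by how much does that number differ from level to level? This discussion treats those numbers alone and passes judgement on none of the levels.

For what follows, unless something else is named, barriers are counted from the reactant at its lowest located minimum and given in electronic energy, in the gas phase, at B3LYP-D3(BJ)/def2-SVP. The shifts come ahead of the barriers, starting with the first of the two single-point levels: set against B3LYP-D3(BJ)/def2-SVP, M06-2X/6-311+G(d,p)//B3LYP-D3(BJ)/def2-SVP raises the barrier, counted from the reactant at its lowest located minimum, by 1.1 kcal/mol; both barriers are in electronic energy in the gas phase. At the second single-point level, set against B3LYP-D3(BJ)/def2-SVP, ωB97X-D/def2-TZVP//B3LYP-D3(BJ)/def2-SVP moves the barrier, counted from the reactant at its lowest located minimum, by 0.3 kcal/mol: the two values count as about the same; both barriers are in electronic energy in the gas phase.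

Now the height of the saddle point for closing the ring. Level after level on the same structures (the saddle point and the minima on both sides, from B3LYP-D3(BJ)/def2-SVP), the barrier in electronic energy above the reactant at its lowest located minimum in the gas phase reads 4.5 kcal/mol at B3LYP-D3(BJ)/def2-SVP, 5.6 kcal/mol at M06-2X/6-311+G(d,p) and 4.8 kcal/mol at ωB97X-D/def2-TZVP.

A further question concerns the two ends of the path: what energy separates the open chain from the closed ring? The calculation assigns the step a -55.2 kcal/mol reaction energy between the reactant and the product, each at its lowest located minimum, in electronic energy at B3LYP-D3(BJ)/def2-SVP in the gas phase. The first single point puts on the same pair of structures a -60.6 kcal/mol reaction energy between the reactant and the product, each at its lowest located minimum, in electronic energy at M06-2X/6-311+G(d,p)//B3LYP-D3(BJ)/def2-SVP in the gas phase. The second single point comes to a -61.6 kcal/mol reaction energy between the reactant and the product, each at its lowest located minimum, in electronic energy at ωB97X-D/def2-TZVP//B3LYP-D3(BJ)/def2-SVP in the gas phase.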